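`Br[C:7]([CH:3]=[CH2:2])=[CH2:4].C1CC1[CH:1]=[O:8]>>Br[C:7]1=[CH:3][CH2:2][C@@H:1](C2CC2)[O:8][CH2:4]1`

`Br[C:7]([CH:3]=[CH2:2])=[CH2:4].C[CH:1]=[O:8]>>C[C@H:1]1[CH2:2][CH:3]=[C:7](Br)[CH2:4][O:8]1`

Taken from left to right as drawn, the one reaction is a hetero-Diels-Alder reaction of a diene with a heterodienophile and so is the other.

The cyclopropyl member and the methyl member have the same bromodiene on the left-hand side: a chain of four carbons, C2, C3, C7 and C4, with double bonds between C2 and C3 and between C7 and C4, and bromine on C7. Each left-hand side also holds an aldehyde, whose carbon C1 is double-bonded to O8. Each right-hand side is one molecule, built on a six-membered ring of C1, C2, C3, C7, C4 and O8. Two new bonds close that ring: C2-C1 forms between one end of the diene and the aldehyde carbon, and C4-O8 forms between the opposite end of the diene and the aldehyde oxygen. Three double bonds of the left-hand side are gone: C2-C3, C7-C4 and C1-O8 each drops to a single bond. C3-C7 rises to a double bond, the one double bond in the ring. The one group that is changed is the group on C1: a cyclopropyl ring in the cyclopropyl member, a methyl group in the methyl member. On the left-hand side it sits on the carbonyl carbon; on the right-hand side it sits on the ring carbon bonded to C2 and O8. On both sides it stands directly on C1, an atom whose bonds change.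

Which member has the lower, that is the more negative, reaction energy is said only for differences above 1.0 kcal/mol; the level B3LYP-D3(BJ)/def2-SVP and the gas phase are common to the four reaction energies; the four numbers rest on the structures optimised at B3LYP-D3(BJ)/def2-SVP, on which the harmonic frequencies are computed at the same level; for both members the reaction energy is taken between the separate, relaxed molecules of the two sides, right-hand side less left-hand side; free energy is meant at 298.15 K, with each molecule as an ideal gas at 1 atm; two molecules end as one in both reactions: translation and rotation are given up for vibration, a loss of entropy that the free energy counts and the electronic energy does not.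

In electronic energy, -24.2 kcal/mol is computed as the reaction energy of the cyclopropyl member, -27.8 kcal/mol as that of the methyl member: a difference of 3.6 kcal/mol, and the methyl member lies lower.

For the reaction energy in free energy the calculation returns -5.6 kcal/mol for the cyclopropyl member and -8.6 kcal/mol for the methyl member; the methyl member's reaction energy is the lower of the two, by 3.0 kcal/mol.

On paper, the methyl member's reaction forwards and the cyclopropyl member's backwards add up to an exchange, whose energy is the methyl member's reaction energy less the cyclopropyl member's.

The cyclopropyl member's reaction energy shifts by +18.6 kcal/mol between electronic energy and free energy; the methyl member's shifts by +19.2 kcal/mol; that takes the difference from -3.6 kcal/mol to -3.0 kcal/mol: a change of 0.6 kcal/mol.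

In this class, where 479 pairs of 470 reactions are counted, by size, reaction energies shift by 18.9 kcal/mol in the median and differences change by 0.3 kcal/mol; eight in ten differences change by no more than 0.7 kcal/mol; for the 337 pairs that can be ranked in electronic energy, the ranking in free energy is the same in 317, reversed in none and too close to call in 20; this pair is part of that count.

In the case of one more pair from this class, the difference in electronic energy is kept as the estimate in free energy, with 0.7 kcal/mol either way covering eight cases out of ten; the lower member stays the lower in 317 of 337 pairs that can be ranked; single reaction energies are shifted at least twice as much, 18.9 kcal/mol against 0.3 kcal/mol in the median; agreement between the two settings is counted; the accuracy of the harmonic treatment is a separate matter.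

In this pair the difference changes by 0.6 kcal/mol, within the rule's 0.7 kcal/mol; the methyl member stays the lower member, in electronic energy and in free energy.

How often such an estimate holds was counted on some computed cases of the class; for further cases it may hold less often.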